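`FC(F)(F)[C:9]#[N+:6][S-:7].C[C:5](C)=[N:1]CC#N`

On the left, a trifluoromethyl group sits on C9 of the nitrile sulfide `FC(F)(F)[C:9]#[N+:6][S-:7]`; C9 is triply bonded to N6, which bears the positive formal charge, and the terminal S7 bears the negative one. In the imine `C[C:5](C)=[N:1]CC#N`, two methyl groups sit on C5, and N1, doubly bonded to C5, bears a cyanomethyl group. The right side is one molecule, `C[C:5]1(C)[S:7][N:6]=[C:9](C(F)(F)F)[N:1]1CC#N`, with no formal charges. As drawn, from left to right, this step is a 1,3-dipolar cycloaddition of a nitrile sulfide to an imine. The product holds a five-membered ring containing one sulfur, two nitrogens and two carbons. C9-N1 is a new bond, joining the nitrile carbon of one reactant to the imine nitrogen of the other. S7-C5 is the other new bond, joining the terminal sulfur to the imine carbon. No connection between labelled atoms is lost outright. N1-C5 drops to a single bond. C9-N6, a triple bond on the left, is a double bond on the right. In the product, C5 is bonded to S7, N1 and its two methyl groups; C9 is bonded to N1, N6 and the trifluoromethyl group; and N1 is bonded to C5, C9 and the cyanomethyl group. The energies are electronic, in the gas phase; reaction energies are differences between the separate, relaxed molecules of the two sides; the two levels differ in how the energy is computed, not in the structures: the geometries are those of B3LYP-D3(BJ)/def2-SVP. The reaction energy of this step is -48.6 kcal/mol at B3LYP-D3(BJ)/def2-SVP, -53.3 kcal/mol at ωB97M-V/def2-TZVP: a shift of -4.7 kcal/mol. In this class, with 69 steps counted, the median shift is -5.4 kcal/mol and eight of ten fall between -6.8 kcal/mol and -4.4 kcal/mol; this step is among those counted and lies inside that span. Given a further step of the class, the reaction energy at ωB97M-V/def2-TZVP is estimated as the one at B3LYP-D3(BJ)/def2-SVP less 5.4 kcal/mol; 1.4 kcal/mol is the margin (how far that span reaches from its median); it is the shift's spread that the margin measures: how near either level comes to the true value is another matter. For this step the rule yields -48.6 kcal/mol less 5.4 kcal/mol, that is -54.0 kcal/mol; the value computed at ωB97M-V/def2-TZVP is -53.3 kcal/mol, a gap of 0.7 kcal/mol, inside the margin.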